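`O=[C:3]1[O:2][CH2:6][CH:5]=[CH:9][C@H:1]1C(F)F>>O=[C:3]=[O:2].FC(F)/[CH:1]=[CH:9]\[CH:5]=[CH2:6]`

`N#CC[C@H:1]1[CH:9]=[CH:5][CH2:6][O:2][C:3]1=O>>N#CC/[CH:1]=[CH:9]\[CH:5]=[CH2:6].O=[C:3]=[O:2]`

One class holds both reactions shown: taken from left to right as drawn, either one is a retro-hetero-Diels-Alder loss of carbon dioxide from a 3,6-dihydro-2-pyranone to a diene.

The difluoromethyl member and the cyanomethyl member share one ring and one set of reacting atoms. On the left-hand side of each stands a single molecule, a six-membered ring running C1, C3, O2, C6, C5, C9 and closing back on C1, with a carbonyl oxygen on C3 and a ring double bond between C5 and C9. On the right-hand side of each stand two molecules: carbon dioxide, built from C3, O2 and the carbonyl oxygen, and an open-chain diene running C1, C9, C5, C6. Two ring bonds are gone on the right-hand side: C1-C3 and C6-O2. C1-C9 rises to a double bond, C5-C6 rises to a double bond, O2-C3 rises to a double bond, and C9-C5 drops to a single bond. The one group that changes is the one on C1: a difluoromethyl group in the difluoromethyl member, a cyanomethyl group in the cyanomethyl member. On the left-hand side it sits directly on C1, an atom that loses its bond to C3. On the right-hand side it sits on that same atom, now the diene carbon at the end opposite C6.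

Both reaction energies are defined alike: the difference between the separate, relaxed molecules of the two sides, with the left-hand side subtracted; reaction energies are ranked with their signs, the more negative being the lower, and not ranked at 1.0 kcal/mol or less apart; gas phase and electronic energy are common to the four reaction energies; the four numbers rest on the structures optimised at B3LYP-D3(BJ)/def2-SVP.

The difluoromethyl member has a reaction energy of 3.4 kcal/mol at B3LYP-D3(BJ)/def2-SVP, the cyanomethyl member one of 2.2 kcal/mol; the two differ by 1.2 kcal/mol, with the cyanomethyl member the lower.

At B3LYP-D3(BJ)/def2-TZVP the difluoromethyl member shows a reaction energy of -4.9 kcal/mol, the cyanomethyl member one of -4.6 kcal/mol: too close to call, the difference being 0.3 kcal/mol.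

Run the cyanomethyl member's reaction forwards and the difluoromethyl member's backwards, on paper: the energy of that exchange is the cyanomethyl member's reaction energy less the difluoromethyl member's.

As the level changes, the difluoromethyl member's reaction energy shifts by -8.3 kcal/mol, the cyanomethyl member's by -6.8 kcal/mol; the difference reads -1.2 kcal/mol at B3LYP-D3(BJ)/def2-SVP and +0.3 kcal/mol at B3LYP-D3(BJ)/def2-TZVP and so changes by 1.5 kcal/mol.

From 306 reactions of this class 387 pairs were formed and counted: signs aside, the median is 6.6 kcal/mol for a reaction energy's shift and 0.3 kcal/mol for a difference's change, and 0.8 kcal/mol bounds the change in eight pairs out of ten; a lower member can be named at B3LYP-D3(BJ)/def2-SVP in 285 pairs: at B3LYP-D3(BJ)/def2-TZVP the same member is lower in 259, the other in none, and the call is too close in 26; that count includes this pair.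

Given a further pair from this class, the difference at B3LYP-D3(BJ)/def2-SVP serves as the estimate at B3LYP-D3(BJ)/def2-TZVP, to within 0.8 kcal/mol eight times out of ten; the ranking is kept in 259 of 285 ranked pairs; for a single reaction energy the median shift is 6.6 kcal/mol, two times the difference's 0.3 kcal/mol or more; what is measured is the change of level, not the error of either level.

The rule, applied to this pair, misses by 1.5 kcal/mol, outside the 0.8 kcal/mol allowed; the ranking that can be given at B3LYP-D3(BJ)/def2-SVP, with the cyanomethyl member lower, is too close to call at B3LYP-D3(BJ)/def2-TZVP.

How often such an estimate holds was counted on some computed cases of the class; for further cases it may hold less often.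

On the same geometries ωB97M-V/def2-TZVP gives reaction energies of +2.2 kcal/mol for the difluoromethyl member and +2.0 kcal/mol for the cyanomethyl member. Whether each step is uphill or downhill therefore depends on the level.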